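Start with the drawing. `C[CH2:3][CH3:7]` is propane: C3 is the middle carbon, with a methyl group on it and C7 beside it, and C7 is a methyl end. Neither carbon carries anything but carbon and hydrogen. The other molecule, `[H]/[N:1]=[N:9]/NO`, has one hydrogen on N1, and N9 carries a nitrogen that bears a hydroxy group. The drawn products are `[CH2:7]=[CH:3]C` and `[NH2:1][NH:9]NO`: two hydrogens have crossed from carbon to nitrogen. The C3-H3 and C7-H7 bonds break, and the H3-N9 and H7-N1 bonds form. C3-C7 rises to a double bond and N9-N1 drops to a single bond, all in the same step. At the saddle point the reacting atoms form a ring of six atoms.

That saddle point and the minima on both sides were optimised at B3LYP-D3(BJ)/def2-SVP in the gas phase; every other level here is a single point on those geometries. Anyone reading a paper sees a barrier at some one level. How high is this barrier at each level here? What does the dispersion term do to it? And what does a change of functional and basis set do? Energies are given in electronic energy at B3LYP-D3(BJ)/def2-SVP in the gas phase, unless something else is named, and a barrier is counted from the separated molecules.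

Begin with the dispersion term. At B3LYP-D3(BJ)/def2-SVP, in electronic energy, the D3(BJ) dispersion term lowers the barrier, counted from the separated molecules, by 5.1 kcal/mol. The next step is to another functional and another basis set. Going from B3LYP-D3(BJ)/def2-SVP to ωB97M-V/def2-TZVP//B3LYP-D3(BJ)/def2-SVP, in electronic energy in the gas phase, raises the barrier, counted from the separated molecules, by 7.4 kcal/mol.

Now the barriers themselves, starting from the level of the geometry. The barrier in electronic energy above the separated molecules in the gas phase, always with the saddle point and the minima on both sides as optimised at B3LYP-D3(BJ)/def2-SVP, comes to 48.2 kcal/mol at B3LYP-D3(BJ)/def2-SVP, 53.4 kcal/mol at B3LYP/def2-SVP and 55.7 kcal/mol at ωB97M-V/def2-TZVP.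

The two sides of the reaction have numbers of their own, in the same order of levels. The step carries a reaction energy of 20.4 kcal/mol in electronic energy between the separate, relaxed molecules of the two sides at B3LYP-D3(BJ)/def2-SVP in the gas phase. Next comes a reaction energy of 20.3 kcal/mol in electronic energy between the separate, relaxed molecules of the two sides at B3LYP/def2-SVP//B3LYP-D3(BJ)/def2-SVP in the gas phase. Last stands a reaction energy of 15.5 kcal/mol in electronic energy between the separate, relaxed molecules of the two sides at ωB97M-V/def2-TZVP//B3LYP-D3(BJ)/def2-SVP in the gas phase.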